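What does it take for `c1coc(-c2cc[c:1]([N:4]=[N+:6]=[N-:5])[n:2]c2)n1>>c1coc(-c2cc[c:1]3[n:4][n:6][n:5][n:2]3c2)n1` to go, and how high is the barrier?

Start with the bonds. One bond has to be made, N2-N5, and none has to be broken outright. N5 is the terminal nitrogen of the azide, and N2 is the nitrogen of the six-membered ring.

Now read the chain outward from the ring. C1 is the ring carbon next to N2, and it carries N4; N4 is joined to N6, and N6 to N5. So the chain starts at the atom beside N2, and its far end, N5, is the atom that closes onto N2.

That closure makes a ring. The product has a five-membered tetrazole ring fused to the six-membered ring, and the two rings share one carbon and one nitrogen. N2 has two ring neighbours in the reactant and takes a third bond, to N5, in the product.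

Other bonds take part too, and each of them changes its order. C1-N4, a single bond as drawn in the reactant, gains double-bond character. N6-N5 drops in computed bond order, though it is double both in the reactant as drawn and in the product's Kekulé form. In that form N4-N6 has dropped to a single bond, and C1-N2 is single too.

Look at the formal charges as well. The reactant is drawn with a plus on N6 and a minus on N5, and the product is drawn with no formal charges at all.

The oxazole ring stands on the carbon para to C1, attached through the carbon between its oxygen and its nitrogen. None of its bonds is among those that change, and neither is its link to the six-membered ring. So the step plays out at the azide and N2.

Each number in a solvent rests on single points at the gas-phase geometries, in electronic energy at B3LYP-D3(BJ)/def2-SVP, and is set against the gas phase; the barrier is counted from the minimum at the reactant end of the path; up to 0.5 kcal/mol counts as about the same. For this ring closure the calculation gives a barrier of 20.8 kcal/mol in the gas phase. Acetonitrile lowers the barrier by 1.1 kcal/mol in the conductor-like model and lowers it by 1.9 kcal/mol in SMD. Toluene lowers the barrier by 0.6 kcal/mol in the conductor-like model and lowers it by 1.3 kcal/mol in SMD. Acetonitrile and toluene leave the barrier about where the other does, 0.5 kcal/mol apart, both in the conductor-like model. The charges are IAO charges. The labelled atoms are C1, the ring carbon that carries the azide, N2, the ring nitrogen beside it, and the azide nitrogens N4, N6 and N5; at them N2-N5 forms, C1-N4 gains double-bond character, N4-N6 and C1-N2 end as single bonds in the Kekulé form and N6-N5 drops in computed bond order. The labelled atoms bear 0.37 e less charge, whatever its sign, at the transition state than at the reactant end of the path. Of every 100 steps computed alike whose labelled atoms bear over 0.10 e less charge, signs aside, at the transition state, acetonitrile in the conductor-like model lowers the barrier in 31, leaves it about the same in 37 and raises it in 32: this step is one of the 31 with the lower barrier; in SMD acetonitrile lowers this step's barrier.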